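`N#[C:5][N:3](N)N[CH:1]=[O:7]`

Which bonds have to be made and broken among N3-C1, C5-O7, N3-C5 and C1-O7 in `N#[C:5][N:3](N)N[CH:1]=[O:7]>>N#[C:5][O:7][CH:1]1N[N:3]1N`? A carbon-nitrogen bond forms, a carbon-oxygen bond forms, a carbon-nitrogen bond breaks and a carbon-oxygen double bond becomes a single bond: this step and the other members of its class, steps that start from one molecule, taken from two public data sets and computed anew, share this pattern of bonds. Membership goes by the changing bonds and by which of them share an atom, not by what else the molecule bears; the largest member has 9 non-hydrogen atoms.

What is the starting molecule? It is an open chain of three nitrogen atoms. The central one, N3, carries the cyano group through C5. One end of the chain is an amino group. The nitrogen at the other end bears one hydrogen and the formyl group, whose carbon C1 bears one hydrogen and a double bond to O7.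

What changes at the labelled atoms? N3-C5 breaks. N3-C1 forms, between the central nitrogen and the formyl carbon, which the drawn chain holds apart by one nitrogen. C5-O7 forms. C1-O7 drops to a single bond. At the saddle point the reacting atoms N3, C1, O7 and C5 form a ring of four atoms.

What is new in the product? It holds a ring of three atoms: C1, N3 and the nitrogen that linked them in the chain. C1 now bears O7 and its hydrogen besides its two ring bonds. O7 bears the cyano group, and N3 bears the amino group besides its two ring bonds.

One level throughout, B3LYP-D3(BJ)/def2-SVP, gas phase, geometries and harmonic frequencies included; in this class one molecule passes through the saddle point; each barrier is taken from the minimum at the reactant end of the path. The zero-point energy is the vibrational energy left at absolute zero; the saddle point's share less the starting point's is added to the electronic barrier. -1.3 kcal/mol: that is the correction of this step, whose barrier is 89.4 kcal/mol in electronic energy and 88.1 kcal/mol with zero-point energy. Among 104 steps of this class the correction runs from -3.2 kcal/mol to -0.8 kcal/mol in four cases of five, with -1.8 kcal/mol as its median; the step told here lies inside that range. With 1.8 kcal/mol taken off, the electronic barrier met the barrier with zero-point energy within 1.4 kcal/mol in at least four of five counted steps; the same serves for a further step of the class. For this step the median correction gives 87.6 kcal/mol, the computed barrier 88.1 kcal/mol: a gap of 0.5 kcal/mol, inside the margin.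

How often such an estimate holds was counted on some computed cases of the class; for further cases it may hold less often.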